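A benzene ring sits on one carbon of the triple bond and one hydrogen on the other, and the boron of the other reactant carries a hydrogen and two ring oxygens: `COc1ccc([C:2]#[CH:8])cc1.C1CO[BH:9]O1>>COc1ccc(/[CH:2]=[CH:8]/[B:9]2OCCO2)cc1`. As drawn, from left to right, this step is a hydroboration of an alkyne by a free monomeric borane, boron and hydrogen adding to one side over four centres. The alkyne `[CH:8]#[C:2]c1ccc(OC)cc1` is terminal: C2 bears the benzene ring, C8 bears a hydrogen, and C8-C2 is drawn as a triple bond. On the benzene ring, a methoxy group stands para to C2. The borane `[BH:9]1OCCO1` is a five-membered ring of one boron atom, two oxygen atoms and two methylene carbons. Its boron atom is B9, which is bonded to both ring oxygens and to H9. The one product, `COc1ccc(/[CH:2]=[CH:8]/[B:9]2OCCO2)cc1`, contains the atoms of both reactants. On the product side, C8-B9 is a new bond, joining boron to the terminal carbon of the alkyne. C2-H9 is also new, joining the hydrogen that B9 carried to the carbon that bears the benzene ring. B9-H9 is gone. C8-C2 is drawn as a double bond in the product. C2 there carries the benzene ring and the former H9, and C8 carries B9 and one hydrogen. As drawn, the benzene ring and B9 stand on opposite sides of that double bond, with H9 and B9 on the same side. The two levels differ in how the energy is computed, not in the structures: the geometries are those of B3LYP-D3(BJ)/def2-SVP; all energies are electronic energies in the gas phase; each reaction energy is taken between the separate, relaxed molecules of the two sides. At B3LYP-D3(BJ)/def2-SVP this step's reaction energy is -54.1 kcal/mol; at ωB97M-V/def2-TZVP it is -50.0 kcal/mol; the shift is +4.1 kcal/mol. For this class (155 counted steps), the shift has a median of +3.7 kcal/mol, eight of ten from +2.9 kcal/mol to +4.3 kcal/mol; this step, one of those counted, lies inside that span. Given a further step of the class, its reaction energy at B3LYP-D3(BJ)/def2-SVP plus 3.7 kcal/mol stands for the one at ωB97M-V/def2-TZVP; 0.8 kcal/mol is the margin (how far that span reaches from its median); that margin is on the change of level alone. For this step the rule yields -54.1 kcal/mol plus 3.7 kcal/mol, that is -50.4 kcal/mol; the calculation at ωB97M-V/def2-TZVP has -50.0 kcal/mol; the two values lie 0.4 kcal/mol apart, inside the margin; taken over unchanged, the value at B3LYP-D3(BJ)/def2-SVP would lie 4.1 kcal/mol from the one at ωB97M-V/def2-TZVP.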